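Bonds to make and break in `C[C:8]#[N+:10][CH-:1]/[C:6](C)=[C:5](/c1ccc(Cl)cc1)[CH3:9]>>C/[CH:8]=[N:10]/[CH:1]=[C:6](/C)[C:5](c1ccc(Cl)cc1)=[CH2:9]`: H9-C8 forms and H9-C9 breaks. As drawn, from left to right, this step is a [1,6] shift of hydrogen from a methyl group, cis to the dipole on the far carbon of the vinyl group, to the nitrile carbon of a C-vinyl nitrile ylide, giving a 2-azatriene. H9 starts on C9, the methyl carbon attached to C5, and ends on C8, the carbon that carries the other end methyl group and is triple-bonded to N10 in the reactant. C5 also holds the chlorophenyl ring, and C6 holds a methyl group. Reading the drawn product: C9-C5 rises to a double bond, C5-C6 drops to a single bond, and C6-C1 rises to a double bond. The formal charges on N10 and C1 are gone, and N10 ends up neutral and double-bonded to C8.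

Note to self: what does "the barrier" mean for this saddle point? How high is it, from which starting point is it counted, and how far does the number move with the level and the medium?

Here the level is ωB97M-V/def2-TZVP//B3LYP-D3(BJ)/def2-SVP in the gas phase, energies are told in electronic energy and a barrier is measured from the reactant at its lowest located minimum, save where something else is named. The step has a barrier of 13.7 kcal/mol above the reactant at its lowest located minimum, in electronic energy at ωB97M-V/def2-TZVP//B3LYP-D3(BJ)/def2-SVP in the gas phase.

Now the starting point. The path has its own minimum at the reactant end, a separate place to count from. Counted from there, the step shows a barrier of 12.6 kcal/mol above the minimum at the reactant end of the path, in electronic energy at ωB97M-V/def2-TZVP//B3LYP-D3(BJ)/def2-SVP in the gas phase.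

Next question: what happens on the same geometries at other levels? With the saddle point and the minima on both sides kept as optimised at B3LYP-D3(BJ)/def2-SVP, the barrier in electronic energy above the reactant at its lowest located minimum in the gas phase comes to 11.3 kcal/mol at B3LYP-D3(BJ)/def2-SVP, 13.3 kcal/mol at M06-2X/6-31G(d), 12.6 kcal/mol at ωB97X-D/6-311+G(d,p) and 13.7 kcal/mol at ωB97M-V/def2-TZVP. Now each shift on its own. With B3LYP-D3(BJ)/def2-SVP as the reference, M06-2X/6-31G(d)//B3LYP-D3(BJ)/def2-SVP gives a barrier, counted from the reactant at its lowest located minimum, that is 2.0 kcal/mol higher, in electronic energy in the gas phase. Likewise, with B3LYP-D3(BJ)/def2-SVP as the reference, ωB97X-D/6-311+G(d,p)//B3LYP-D3(BJ)/def2-SVP gives a barrier, counted from the reactant at its lowest located minimum, that is 1.3 kcal/mol higher, in electronic energy in the gas phase.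

Last come the continuum models, two for each of two solvents. The barrier, counted from the reactant at its lowest located minimum, moves by 0.9 kcal/mol on the way from the gas phase into a conductor-like polarizable continuum model of acetonitrile, at B3LYP-D3(BJ)/def2-SVP, in electronic energy: the two values count as about the same. For the same solvent with the other model, the barrier, counted from the reactant at its lowest located minimum, rises by 1.6 kcal/mol on the way from the gas phase into the SMD (solvation model based on density) continuum model of acetonitrile, at B3LYP-D3(BJ)/def2-SVP, in electronic energy. Turning to the second solvent, the barrier, counted from the reactant at its lowest located minimum, moves by 0.5 kcal/mol on the way from the gas phase into a conductor-like polarizable continuum model of toluene, at B3LYP-D3(BJ)/def2-SVP, in electronic energy: the two values count as about the same. Its other model completes the set: the barrier, counted from the reactant at its lowest located minimum, rises by 1.2 kcal/mol on the way from the gas phase into the SMD (solvation model based on density) continuum model of toluene, at B3LYP-D3(BJ)/def2-SVP, in electronic energy.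

Where does the step lead? The step comes with a -26.6 kcal/mol reaction energy between the minima at the two ends of the path, in electronic energy at ωB97M-V/def2-TZVP//B3LYP-D3(BJ)/def2-SVP in the gas phase. The path also shows a -20.6 kcal/mol reaction energy between the minima at the two ends of the path, in electronic energy at B3LYP-D3(BJ)/def2-SVP in the gas phase.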